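Six reacting atoms make up the ring at the saddle point in which the bonds change, and they belong to `Cl[C:2]1=[CH:1]C[CH:3]=[CH:6]1.COC(=O)[C:9](SC)=[CH2:4]>>COC(=O)[C@@:9]1(SC)[C@@H:3]2C[C@@H:1]([C:2](Cl)=[CH:6]2)[CH2:4]1`. Going round that ring, they are C1, C2, C6, C3, C9 and C4. As drawn, from left to right, this step is a Diels-Alder reaction. The five-membered ring of the first reactant carries a chlorine atom on C2 and holds the double bonds C1-C2 and C6-C3. In the second reactant, C4 is a methylene end, and C9 bears the methoxycarbonyl group and a methylthio group. Two new bonds form, C1-C4 and C3-C9. C2-C6 rises to a double bond, and C1-C2, C6-C3 and C4-C9 each drop to a single bond.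

The saddle point, endo and with the ester carbonyl group s-cis to the C4-C9 double bond, and the minima on both sides were optimised at B3LYP-D3(BJ)/def2-SVP in gas phase. Every other level here is a single point on those structures. What does each of them do to the barrier, and how high is the barrier at each? For the energies of this step, here the level is B3LYP-D3(BJ)/def2-SVP in the gas phase, energies are told in electronic energy and a barrier is measured from the separated molecules, save where something else is named.

Take the shifts one level at a time. The calculation finds that, with B3LYP-D3(BJ)/def2-SVP as the reference, B3LYP/6-31G(d)//B3LYP-D3(BJ)/def2-SVP gives a barrier, counted from the separated molecules, that is 12.3 kcal/mol higher, in electronic energy in the gas phase.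

What of the next level, which keeps that basis set? With B3LYP-D3(BJ)/def2-SVP as the reference, B3LYP-D3(BJ)/6-31G(d)//B3LYP-D3(BJ)/def2-SVP moves the barrier, counted from the separated molecules, by no more than 0.4 kcal/mol, in electronic energy in the gas phase: the two values count as about the same.

A new functional and a new basis set come next. With B3LYP-D3(BJ)/def2-SVP as the reference, PBE0-D3(BJ)/def2-TZVP//B3LYP-D3(BJ)/def2-SVP gives a barrier, counted from the separated molecules, that is 1.3 kcal/mol higher, in electronic energy in the gas phase.

Two levels remain, and the first of them has a basis set of the same name as the last one. With B3LYP-D3(BJ)/def2-SVP as the reference, ωB97M-V/def2-TZVP//B3LYP-D3(BJ)/def2-SVP gives a barrier, counted from the separated molecules, that is 6.2 kcal/mol higher, in electronic energy in the gas phase.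

And the final level? With B3LYP-D3(BJ)/def2-SVP as the reference, ωB97X-D/def2-SVP//B3LYP-D3(BJ)/def2-SVP gives a barrier, counted from the separated molecules, that is 4.5 kcal/mol higher, in electronic energy in the gas phase.

How high, then, are the barriers themselves? In the calculation, one set of structures, the saddle point and the minima on both sides as optimised at B3LYP-D3(BJ)/def2-SVP, gives a barrier in electronic energy above the separated molecules in the gas phase of 4.5 kcal/mol at B3LYP-D3(BJ)/def2-SVP, 16.8 kcal/mol at B3LYP/6-31G(d), 4.9 kcal/mol at B3LYP-D3(BJ)/6-31G(d), 5.8 kcal/mol at PBE0-D3(BJ)/def2-TZVP, 10.7 kcal/mol at ωB97M-V/def2-TZVP and 9.0 kcal/mol at ωB97X-D/def2-SVP.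

What lies between the two sides of the drawn reaction, `ClC1=CCC=C1` with `C=C(SC)C(=O)OC` on one and `COC(=O)[C@]1(SC)C[C@H]2C[C@@H]1C=C2Cl` on the other? The calculation gives a reaction energy that comes to -31.2 kcal/mol between the separate, relaxed molecules of the two sides, in electronic energy at B3LYP-D3(BJ)/def2-SVP in the gas phase. Next comes a reaction energy that comes to -19.4 kcal/mol between the separate, relaxed molecules of the two sides, in electronic energy at B3LYP/6-31G(d)//B3LYP-D3(BJ)/def2-SVP in the gas phase. The level after it yields a reaction energy that comes to -31.0 kcal/mol between the separate, relaxed molecules of the two sides, in electronic energy at B3LYP-D3(BJ)/6-31G(d)//B3LYP-D3(BJ)/def2-SVP in the gas phase. Then stands a reaction energy that comes to -34.7 kcal/mol between the separate, relaxed molecules of the two sides, in electronic energy at PBE0-D3(BJ)/def2-TZVP//B3LYP-D3(BJ)/def2-SVP in the gas phase. The list goes on with a reaction energy that comes to -33.1 kcal/mol between the separate, relaxed molecules of the two sides, in electronic energy at ωB97M-V/def2-TZVP//B3LYP-D3(BJ)/def2-SVP in the gas phase. It closes with a reaction energy that comes to -37.0 kcal/mol between the separate, relaxed molecules of the two sides, in electronic energy at ωB97X-D/def2-SVP//B3LYP-D3(BJ)/def2-SVP in the gas phase.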